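`COC[CH2:3][OH:4].C/[N:7]=[CH:6]/C1OCCO1>>COC[CH:3]=[O:4].C[NH:7][CH2:6]C1OCCO1`

`FC(F)[CH2:3][OH:4].C/[N:7]=[CH:6]/C1OCCO1>>FC(F)[CH:3]=[O:4].C[NH:7][CH2:6]C1OCCO1`

As drawn, from left to right, either reaction is an uncatalysed transfer of two hydrogens from an alcohol to an imine.

The methoxymethyl member and the difluoromethyl member share one imine: N7 carries a methyl group and is double-bonded to C6, and C6 bears a dioxolane ring. That ring has five atoms, two of them oxygen. The two members also share the reacting end of the alcohol, where C3 holds the hydroxyl oxygen O4 and the hydrogen H3, and O4 holds the hydrogen H4. In each reaction two bonds break, H3-C3 and O4-H4, and two bonds form, H3-C6 and H4-N7. H3 passes from carbon to carbon, and H4 passes from oxygen to nitrogen. C3-O4 rises to a double bond, and C6-N7 drops to a single bond. The one group that is changed stands directly on C3, the carbon whose bond to H3 breaks: the methoxymethyl member has a methoxymethyl group there, and the difluoromethyl member has a difluoromethyl group. The imine side gives one product in both reactions, a secondary amine in which N7 holds the methyl group, the former H4 and C6. The alcohol side gives an aldehyde, with C3 as its carbonyl carbon and O4 as its oxygen, and the changed group remains on C3.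

A gap is called only where it is larger than 1.0 kcal/mol; the two barriers have the same kind of zero: the separated molecules; all barriers here are electronic energies from one level, B3LYP-D3(BJ)/def2-SVP; both media use one set of geometries, optimised in the gas phase.

The methoxymethyl member comes to a barrier of 19.6 kcal/mol in the gas phase, the difluoromethyl member to one of 15.2 kcal/mol, a gap of 4.4 kcal/mol with the difluoromethyl member as the lower.

In a conductor-like polarizable continuum model of toluene one finds a barrier of 20.1 kcal/mol for the methoxymethyl member and of 16.3 kcal/mol for the difluoromethyl member, a gap of 3.8 kcal/mol with the difluoromethyl member as the lower.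

The change from the gas phase to the conductor-like model of toluene moves the methoxymethyl member's barrier by +0.5 kcal/mol and the difluoromethyl member's by +1.1 kcal/mol; the difluoromethyl member's barrier less the methoxymethyl member's makes a gap of -4.4 kcal/mol before the change and of -3.8 kcal/mol after, a move of 0.6 kcal/mol.

Taking the counted pairs of the class together, 192 pairs of 189 reactions, by size, the median move is 0.8 kcal/mol for a barrier and 0.2 kcal/mol for a gap, and eight gaps of ten move by 0.4 kcal/mol or less; 103 of the pairs have a gap that is called in the gas phase: in the conductor-like model of toluene the order is kept in 88 of these, turned round in none and too close to call in 15; the class's count takes in this pair too.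

With a further pair of the class in view, the gap in the gas phase carries over to the conductor-like model of toluene as it is, within 0.4 kcal/mol in eight cases of ten; a single barrier is another matter: its median move, 0.8 kcal/mol, is at least twice the gap's, 0.2 kcal/mol; these numbers are on the change of medium alone, not on how true the continuum model is.

This pair's gap moves by 0.6 kcal/mol, beyond the allowance of 0.4 kcal/mol; the order of the two holds, with the difluoromethyl member the lower in the gas phase as in the conductor-like model of toluene.

How often such an estimate holds was counted on some computed cases of the class; for further cases it may hold less often.

The gas-phase barriers are better taken from ωB97M-V/def2-TZVP, which on the same geometries gives 31.4 kcal/mol for the methoxymethyl member and 28.1 kcal/mol for the difluoromethyl member.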